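I look at the drawing before anything else. The dipole is `C/[N+:4]([CH2-:7])=[CH:9]/C`, the same in all five members. N4 sits in the middle and bears a methyl group and, as drawn, a positive charge. C7 is a bare methylene end with a negative charge. C9 is double-bonded to N4 and carries one methyl group. The alkene of the cyanomethyl member is `C[C:8](C)=[CH:3]CC#N`. C8 carries two methyl groups. C3 carries one hydrogen and the cyanomethyl group.

I write the step out: `C/[N+:4]([CH2-:7])=[CH:9]/C.C[C:8](C)=[CH:3]CC#N>>C[N:4]1[CH2:7][C:8](C)(C)[C@H:3](CC#N)[C@H:9]1C`. Two bonds form, C7-C8 and C9-C3. C3-C8 drops to a single bond. C9-N4 drops to a single bond too. The product ring holds five atoms: N4, C7, C8, C3 and C9. All of that is common ground.

Now what differs. Only the group on C3. I line up the other four alkenes: `C[C:8](C)=[CH:3]OC(F)(F)F` for the trifluoromethoxy member, `C[C:8](C)=[CH:3][N+](=O)[O-]` for the nitro member, `C[C:8](C)=[CH:3]C(F)(F)F` for the trifluoromethyl member and `C[C:8](C)=[CH:3]C(F)F` for the difluoromethyl member. I sort them by the atom bonded to C3. Three members put a carbon there: cyanomethyl, trifluoromethyl and difluoromethyl. The trifluoromethoxy member puts an oxygen there. The nitro member puts a nitrogen there. Within the carbon group I look at what that carbon holds. The trifluoromethyl group has three fluorines on it and the difluoromethyl group has two. The cyanomethyl group has two hydrogens there, with the cyano group attached to that same carbon. In the trifluoromethoxy member the three fluorines sit on a carbon bonded to the oxygen. The varied group stands on C3, the carbon that bonds to C9.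

The forecaster reasoned that the barrier would depend mainly on how strongly the group on C3 pulls electron density out of the alkene. It expected that the nitro member would have the lowest barrier because the nitro group would be the strongest acceptor. The forecaster expected that the trifluoromethyl member would come next because its group should be a powerful inductive acceptor on the reacting carbon. The difluoromethyl member should come after it with one fluorine fewer. The cyanomethyl member should sit above those because its cyano group would be one carbon away. The forecaster expected that the trifluoromethoxy member would have the highest barrier because the oxygen lone pair would push back into the double bond.

I need energies now. Unless something else is named, an energy here is an electronic energy at ωB97M-V/def2-TZVP on geometries from B3LYP-D3(BJ)/def2-SVP in the gas phase and a barrier is counted from the separated molecules. Next, the ordering. The blind forecast that the barriers would rise in the order the nitro member, the trifluoromethyl member, the difluoromethyl member, the cyanomethyl member and the trifluoromethoxy member holds as far as the calculation tells them apart: in rising order of the barrier in electronic energy above the separated molecules at ωB97M-V/def2-TZVP//B3LYP-D3(BJ)/def2-SVP in the gas phase: the nitro member, -4.6 kcal/mol; the trifluoromethyl member, -0.2 kcal/mol; the difluoromethyl member, 2.1 kcal/mol; the trifluoromethoxy member, 3.9 kcal/mol, and the cyanomethyl member, 4.1 kcal/mol, about the same. Across the five I get a range of 8.7 kcal/mol between the lowest and the highest value of the barrier in electronic energy above the separated molecules at ωB97M-V/def2-TZVP//B3LYP-D3(BJ)/def2-SVP in the gas phase in the series. Beside it stands a range of 9.8 kcal/mol between the lowest and the highest value of the barrier in electronic energy above the separated molecules at B3LYP-D3(BJ)/def2-SVP in the gas phase in the series.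

My next question is the energy of the whole step. The calculation has a reaction energy of -73.0 kcal/mol in electronic energy between the separate, relaxed molecules of the two sides at ωB97M-V/def2-TZVP//B3LYP-D3(BJ)/def2-SVP in the gas phase for the nitro member. Beside that I set a reaction energy of -71.6 kcal/mol in electronic energy between the separate, relaxed molecules of the two sides at ωB97M-V/def2-TZVP//B3LYP-D3(BJ)/def2-SVP in the gas phase for the trifluoromethoxy member.

Now the transition states. The bond orders are of Wiberg's kind, in the IAO basis and the charges are IAO charges, at B3LYP-D3(BJ)/def2-SVP. The transition state is early in all five members. How far have the forming bonds come? I set two members side by side. On average the two forming bonds stand at 16% of their change in bond order at the transition state of the nitro member. On average the two forming bonds stand at 27% of their change in bond order at the transition state of the trifluoromethoxy member.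

How evenly do the bonds change? I read a synchronicity of 0.57 at the transition state of the nitro member, a synchronicity of 0.88 at the transition state of the trifluoromethyl member and a synchronicity of 0.92 at the transition state of the difluoromethyl member. The remaining two have a synchronicity of 0.97 at the transition state of the cyanomethyl member and a synchronicity of 1.00 at the transition state of the trifluoromethoxy member. Three members let me compare the two new bonds directly. At the transition state of the cyanomethyl member, C7-C8 and C9-C3 are about equally far along. C7-C8 and C9-C3 are about equally far along at the transition state of the difluoromethyl member, and C9-C3 and C7-C8 are about equally far along at the transition state of the trifluoromethoxy member.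

I take one distance as well, the new bond at C8. In rising order of the length of C7-C8 at the transition state: the nitro member, 2.41 Å; the cyanomethyl member, 2.45 Å, and the trifluoromethyl member, 2.46 Å, and the difluoromethyl member, 2.47 Å, and the trifluoromethoxy member, 2.47 Å, about the same.

Now the charges, member against member. I begin at the carbon that carries the varied group: in rising order of the charge on C3 at the transition state: the trifluoromethyl member, -0.27 e; the difluoromethyl member, -0.24 e; the cyanomethyl member, -0.18 e, and the nitro member, -0.17 e, about the same; the trifluoromethoxy member, -0.03 e. Does the charge on C3 go along with the barrier here?

Among the five members, in six of the eight pairs that differ in both, the lower barrier in electronic energy above the separated molecules at ωB97M-V/def2-TZVP//B3LYP-D3(BJ)/def2-SVP in the gas phase goes with the more negative charge on C3 at the transition state, in the other two with the less negative; in one further pair the barrier differs though that charge does not.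

Now C8, the carbon with the two methyl groups. The calculation has C8 with a charge of 0.06 e at the transition state of the nitro member, C8 with a charge of 0.04 e at the transition state of the trifluoromethyl member and C8 with a charge of 0.02 e at the transition state of the difluoromethyl member. The remaining two are C8 with a charge of 0.01 e at the transition state of the cyanomethyl member and C8 with a charge of -0.02 e at the transition state of the trifluoromethoxy member. Does the charge on C8 go along with the barrier?

Among the five members, in every pair that differs in both, the lower barrier in electronic energy above the separated molecules at ωB97M-V/def2-TZVP//B3LYP-D3(BJ)/def2-SVP in the gas phase goes with the more positive charge on C8 at the transition state; in three further pairs the barrier differs though that charge does not.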